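`CC[C:4]1([O:7]C(C)C)[N:3]=[N:5]1`

A synthetic chemist's eye goes straight to C4 in `CC[C:4]1([O:7]C(C)C)[N:3]=[N:5]1`. That carbon sits in a three-membered ring with N3 and N5, and the two nitrogens are joined by a double bond. C4 is the one ring atom with substituents: an ethyl group and the oxygen O7, which in turn carries an isopropyl group. Next to the reacting carbon, then, stand a plain alkyl chain on one side and an ether oxygen on the other.

The step runs as follows: `CC[C:4]1([O:7]C(C)C)[N:3]=[N:5]1>>CC[C:4][O:7]C(C)C.[N:3]#[N:5]`. The step drawn here, read from left to right, is a loss of dinitrogen from a diazirine to a carbene.

Reading the two sides against each other, C4-N3 and C4-N5 both break in the same step. N3 and N5 leave as dinitrogen, the double bond of the ring now drawn as a triple bond. C4 stays behind with its ethyl group and O7, with two bonds left as drawn.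

Someone planning a reaction on this ring has three questions. How high is the climb to the saddle point? What is the energy gap between the two sides? And how far does each answer depend on the level of theory?

The saddle point and the minima on both sides were optimised at B3LYP-D3(BJ)/def2-SVP, and every other level here is a single point on those geometries. Unless something else is named, barriers are counted from the reactant at its lowest located minimum and given in electronic energy, in the gas phase, at B3LYP-D3(BJ)/def2-SVP. The climb comes to a 28.4 kcal/mol barrier at B3LYP-D3(BJ)/def2-SVP in the gas phase, in electronic energy, above the reactant at its lowest located minimum. The step carries a reaction energy of 5.9 kcal/mol at B3LYP-D3(BJ)/def2-SVP in the gas phase, in electronic energy, between the separate, relaxed molecules of the two sides.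

Now keep the functional and swap the basis set, which brings in B3LYP-D3(BJ)/6-31G(d). This single point puts the climb at a 26.4 kcal/mol barrier at B3LYP-D3(BJ)/6-31G(d)//B3LYP-D3(BJ)/def2-SVP in the gas phase, in electronic energy, above the reactant at its lowest located minimum. For the two sides it gives a reaction energy of 6.0 kcal/mol at B3LYP-D3(BJ)/6-31G(d)//B3LYP-D3(BJ)/def2-SVP in the gas phase, in electronic energy, between the separate, relaxed molecules of the two sides. From B3LYP-D3(BJ)/def2-SVP to B3LYP-D3(BJ)/6-31G(d)//B3LYP-D3(BJ)/def2-SVP the barrier, counted from the reactant at its lowest located minimum, falls by 2.0 kcal/mol; both barriers are in electronic energy in the gas phase.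

Next keep the basis set and swap the functional, which brings in PBE0-D3(BJ)/def2-SVP. Here the diazirine faces a 34.4 kcal/mol barrier at PBE0-D3(BJ)/def2-SVP//B3LYP-D3(BJ)/def2-SVP in the gas phase, in electronic energy, above the reactant at its lowest located minimum. The two sides come out with a reaction energy of 14.8 kcal/mol at PBE0-D3(BJ)/def2-SVP//B3LYP-D3(BJ)/def2-SVP in the gas phase, in electronic energy, between the separate, relaxed molecules of the two sides. From B3LYP-D3(BJ)/def2-SVP to PBE0-D3(BJ)/def2-SVP//B3LYP-D3(BJ)/def2-SVP the barrier, counted from the reactant at its lowest located minimum, rises by 6.0 kcal/mol; both barriers are in electronic energy in the gas phase.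

The remaining single point swaps both functional and basis set and arrives at a 30.9 kcal/mol barrier at ωB97X-D/def2-TZVP//B3LYP-D3(BJ)/def2-SVP in the gas phase, in electronic energy, above the reactant at its lowest located minimum. For the two sides it has a reaction energy of 1.8 kcal/mol at ωB97X-D/def2-TZVP//B3LYP-D3(BJ)/def2-SVP in the gas phase, in electronic energy, between the separate, relaxed molecules of the two sides. From B3LYP-D3(BJ)/def2-SVP to ωB97X-D/def2-TZVP//B3LYP-D3(BJ)/def2-SVP the barrier, counted from the reactant at its lowest located minimum, rises by 2.5 kcal/mol; both barriers are in electronic energy in the gas phase.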